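`[CH:8]#[N+:2][CH2-:4].COC(=O)OC[C:7]#[CH:1]>>COC(=O)OC[C:7]1=[CH:1][CH2:4][N:2]=[CH:8]1`

`[CH:8]#[N+:2][CH2-:4].COC(=O)CC[C:7]#[CH:1]>>COC(=O)CC[C:7]1=[CH:1][CH2:4][N:2]=[CH:8]1`

Read from left to right, both reactions drawn here are of one class: each is a 1,3-dipolar cycloaddition of a nitrile ylide to an alkyne.

Common to both reactions is the nitrile ylide, in which the terminal carbon C8, carrying one hydrogen, is triply bonded to the formally cationic N2, and N2 is bonded to the formally anionic methylene carbon C4. Also common is the terminal alkyne unit, with C1 carrying the hydrogen and C7 carrying the side chain. No bond is drawn as breaking; two bonds form, C8-C7 and C4-C1. The triple bond of the alkyne between C7 and C1 stands as a double bond in the product, and the carbon-nitrogen triple bond of the ylide also stands as a double bond there. The one changed group sits on the methylene carbon attached to C7, and that methylene carbon is itself no reacting atom. In the methoxycarbonyloxy member this methylene carries the oxygen of a methyl carbonate. In the (methoxycarbonyl)methyl member the same position carries a second methylene, which bears a methyl ester. Each product is a five-membered ring of C7, C1, C4, N2 and C8, with a carbon-carbon double bond between C7 and C1, a carbon-nitrogen double bond between N2 and C8, and C4 as a saturated methylene; the side chain remains on C7.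

No lower barrier is named where the two lie within 1.0 kcal/mol; the zero of both barriers is the separated molecules; one set of geometries, from B3LYP-D3(BJ)/def2-SVP, serves both levels; every barrier below is an electronic energy in the gas phase. At B3LYP-D3(BJ)/def2-SVP the barrier is 3.6 kcal/mol for the methoxycarbonyloxy member and 6.3 kcal/mol for the (methoxycarbonyl)methyl member; the methoxycarbonyloxy member's is the lower by 2.7 kcal/mol. The methoxycarbonyloxy member comes to a barrier of 4.9 kcal/mol at B3LYP-D3(BJ)/def2-TZVP, the (methoxycarbonyl)methyl member to one of 8.3 kcal/mol, a gap of 3.4 kcal/mol with the methoxycarbonyloxy member as the lower. The change from B3LYP-D3(BJ)/def2-SVP to B3LYP-D3(BJ)/def2-TZVP moves the methoxycarbonyloxy member's barrier by +1.3 kcal/mol and the (methoxycarbonyl)methyl member's by +2.0 kcal/mol; the gap between the two, counted as the (methoxycarbonyl)methyl member's barrier less the methoxycarbonyloxy member's, changes from +2.7 kcal/mol to +3.4 kcal/mol, by 0.7 kcal/mol. Over 136 counted pairs, made of 153 reactions of this class, the sizes of the moves have these medians: 1.6 kcal/mol for a barrier, 0.3 kcal/mol for a gap; for eight of ten gaps the move is 0.6 kcal/mol or less; counted over the 99 pairs whose gap is called at B3LYP-D3(BJ)/def2-SVP: the same order at B3LYP-D3(BJ)/def2-TZVP in 87, the other order in none, too close to call in 12; this pair is one of those counted. Turning to a further pair of the class, take the gap at B3LYP-D3(BJ)/def2-SVP as the estimate of the gap at B3LYP-D3(BJ)/def2-TZVP, usually to within 0.6 kcal/mol; a single barrier is another matter: its median move, 1.6 kcal/mol, is at least twice the gap's, 0.3 kcal/mol; these numbers leave aside how near either level comes to the truth. Here the gap moves by 0.7 kcal/mol, which is beyond the allowance of 0.6 kcal/mol; and the order stands: the lower barrier is the methoxycarbonyloxy member's at B3LYP-D3(BJ)/def2-SVP and at B3LYP-D3(BJ)/def2-TZVP.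

How often such an estimate holds was counted on some computed cases of the class; for further cases it may hold less often.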